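Drawn out, the step reads `c12c(cco2)c(OC)c(c(c1)O)[C@]([O-:6])(OC)[NH+:8]1CCCC1.[c:7]1(=[O:10])[nH:2]cccc1>>O(C)[C@@]([OH:6])(c1c(OC)c2ccoc2cc1O)[N:8]1CCCC1.[OH:10][c:7]1[n:2]cccc1`. The central carbon of the substrate bears a methoxy group, the negatively charged oxygen O6 and the positively charged nitrogen N8, and N8 carries H8. The saturated amine ring of the substrate has five members. The central carbon is also bonded to a fused ring system, and the two ring carbons flanking that bond hold a methoxy group and a hydroxyl group. In the pyridone, N2 carries H2, and its neighbour C7 carries the carbonyl oxygen O10. Both partners thus offer two heteroatoms on one carbon: O6 and N8 on the central carbon, N2 and O10 on C7.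

What happens here is a proton relay through 2-pyridone which converts a zwitterionic tetrahedral adduct into the neutral form. Two bonds form, O6-H2 and H8-O10, and two break, N8-H8 and N2-H2. In the drawn product, O10-C7 becomes single. Where does H2 stand between N2 and O6 at the transition state, and where does H8 stand between N8 and O10?

The reactant has N8-H8 at 1.04 Å at the reactant end and N2-H2 measuring 1.05 Å at the reactant end. The optimised saddle point shows O6-H2 of length 1.04 Å and H8-O10 at 1.33 Å and N8-H8 at 1.18 Å and N2-H2 at 1.56 Å at the transition state. The product has O6-H2 at 0.99 Å at the end of the path and H8-O10 measuring 1.00 Å in the path's last minimum.

What do the electrons show at the saddle point? Here, GFN2-xTB gave the bond orders, of Wiberg's kind. For the proton H2, the saddle point has O6-H2 with a bond order of 0.68 at the transition state and N2-H2 with a bond order of 0.18. For the proton H8, the corresponding values are N8-H8 with a bond order of 0.56 and H8-O10 with a bond order of 0.32. The carbonyl bond of the pyridone appears there as O10-C7 with a bond order of 1.31.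

How high is this saddle point, and where does the step finish? For the energies, the zero is the reactant-side minimum, with gas-phase electronic energy, unless noted; at the start of the path the molecules form one complex. The source of energies and coordinates is a neural network potential, OrbMol v2. The computation gives a barrier of 6.1 kcal/mol. The step as a whole comes with a reaction energy that comes to 1.6 kcal/mol from one end of the path to the other, where the products remain together as one complex. The path started from one initial conformer. The potential stands in for ωB97M-V with def2-TZVPD. The energy of the saddle point was lowered by three tenths of a kcal/mol, to match DFT on related steps.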